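Question: at what point of its path does the saddle point of the step `COC(=O)C[C:4]#[N+:5][S-:3].C[C:9]#[C:8]c1ncco1>>COC(=O)C[c:4]1[n:5][s:3][c:8](-c2ncco2)[c:9]1C` lie, and where does that point stand among the steps of its class?

Two bonds have to be made, C4-C9 and S3-C8, and no bond has to be broken outright: C4-N5 and C9-C8 stay as links between their atoms, each drawn as a triple bond on the left and as a ring bond on the right. The left side holds two molecules. In `COC(=O)C[C:4]#[N+:5][S-:3]` an ester chain ends in C4, which is triple-bonded to N5; N5 bears the formal positive charge, and S3, bonded to N5 alone, bears the formal negative charge. In `C[C:9]#[C:8]c1ncco1` the triple bond joins C9 and C8. The right side holds `COC(=O)Cc1nsc(-c2ncco2)c1C`, an isothiazole with an oxazole ring on it. The step drawn here, read from left to right, is a 1,3-dipolar cycloaddition of a nitrile sulfide to an alkyne.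

Read atom by atom, the step joins the two ends of the three-atom unit C4, N5, S3 to the two carbons of the alkyne. C4 takes C9 and S3 takes C8, so a ring closes that runs C4, N5, S3, C8, C9 and back to C4. The sulfur-nitrogen link stays in that ring, and N5 ends up bonded to C4 and S3 alone.

Now the groups at the reacting atoms. C4 carries a methylene group, and that methylene group carries the methyl ester group, so one carbon stands between C4 and the carbonyl carbon of the ester. C9 carries a methyl group. C8 carries the oxazole ring, joined through the ring carbon that lies between the ring oxygen and the ring nitrogen. N5 and S3 carry no substituent, and no hydrogen stands on any of these atoms. In the drawn product C9 stands between C4 and C8, so the methyl group has the methylene group on one side and the oxazole ring on the other.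

A bond's progress is the share made of its change in Wiberg bond order from end to end of the path; the energies, electronic, in the gas phase, at B3LYP-D3(BJ)/def2-SVP, count from the complex of the two partners. The step has a barrier of 19.1 kcal/mol and a reaction energy of -70.7 kcal/mol. The saddle point in numbers: C4-C9 2.46 Å (bond order 0.18) and S3-C8 2.66 Å (bond order 0.20). There the two forming bonds have come 16% of their way on the mean; in its class, 205 steps computed alike, the median is 18% and eight of ten lie between 16% and 20%: this step lies at the lower edge of that span, within a point of its end. Halved at the median of their reaction energies, -75.4 kcal/mol, these steps show a median of 17% at the saddle points of the more downhill half and of 19% in the other half: in this class the bonds have come less far at the saddle points of the more downhill steps; this step is of the less downhill half. Over 87 classes computed alike the classes' saddle points lie at a median of 27% in the most downhill third of the classes, by their median reaction energies (-107.9 kcal/mol to -31.5 kcal/mol), of 39% in the middle third and of 51% in the third at the uphill end (-9.5 kcal/mol to +39.7 kcal/mol); this step's class, at -75.4 kcal/mol, stands in the first third; for related steps textbooks know this direction, the more downhill the earlier the saddle point, as the Hammond postulate. A next step of this step's class has 2 points to allow for around the class's median: eight of ten or more of its steps keep within that; less far the more downhill that next step is. On the same geometries the more reliable ωB97M-V/def2-TZVP gives this step a reaction energy of -79.5 kcal/mol. At ωB97M-V/def2-TZVP the median reaction energy for this step's class would be about -83 kcal/mol in place of -75.4 kcal/mol.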